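`C/[N+:3]([CH2-:4])=[CH:7]\C#N.C[C:9]#[C:1]Br`

What does replacing the bromine on C1 of the alkyne by a methoxy group do to the barrier and the transition state of its ring closure with the ylide `[CH2-:4]/[N+:3](C)=[CH:7]/C#N`?

The ylide carries a bare methylene end at C4 and a cyano group on C7, and the nitrogen N3 between them bears a methyl group. Each alkyne has a methyl group on C9. On C1 the bromo member `C[C:9]#[C:1]Br` has bromine, and the methoxy member `C[C:9]#[C:1]OC` has a methoxy group attached through its oxygen. The varied group therefore sits directly on an atom that gains a bond: C7-C1 forms, and C4-C9 forms in the same step. The products, `CC1=C(Br)[C@@H](C#N)N(C)C1` and `COC1=C(C)CN(C)[C@@H]1C#N`, each contain a five-membered ring.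

The forecaster reasoned that the ylide would donate from its high-lying filled orbital into the empty orbital of the alkyne. The barrier should fall when the alkyne is made poorer in electrons and should rise when the alkyne is made richer. Bromine was thought to be mildly withdrawing and to leave the triple bond easy to attack. A methoxy group should push electron density strongly into the triple bond through its oxygen lone pair, and that push should widen the orbital gap. The forecaster expected the bromo member to have the lower barrier and the methoxy member the higher one, and it guessed a definite size for the gap between them.

Energies are given in electronic energy at ωB97M-V/def2-TZVP//B3LYP-D3(BJ)/def2-SVP in the gas phase, unless something else is named, and a barrier is counted from the complex of the two partners. The blind forecast that the bromo member would have the lower barrier holds: the barrier in electronic energy above the complex of the two partners at ωB97M-V/def2-TZVP//B3LYP-D3(BJ)/def2-SVP in the gas phase for the bromo member, 8.2 kcal/mol, is lower than that for the methoxy member, 10.1 kcal/mol. In the calculation, the barrier in electronic energy above the complex of the two partners at ωB97M-V/def2-TZVP//B3LYP-D3(BJ)/def2-SVP in the gas phase of the methoxy member lies 1.9 kcal/mol above that of the bromo member. On the size of this difference, the blind forecast of 4.0 kcal/mol for the gap by which the bromo member would lie below the other, both barriers taken in electronic energy above the complex of the two partners at ωB97M-V/def2-TZVP//B3LYP-D3(BJ)/def2-SVP in the gas phase, came out 2.1 kcal/mol too large.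

Now the transition states. The varied group stands on C1. The next bond to look at is C7-C1. C7-C1 at the transition state of the bromo member, 2.51 Å, is longer than that bond at the transition state of the methoxy member, 2.38 Å. The other forming bond is C4-C9, at the methyl-bearing carbon, and each member sets it beside C7-C1 in its own way. C4-C9 at the transition state of the bromo member, 2.46 Å, is shorter than C7-C1, 2.51 Å, and C7-C1 at the transition state of the methoxy member, 2.38 Å, is shorter than C4-C9, 2.49 Å.

The next question is the progress of each bond; by bond order is meant the Wiberg bond order in the IAO basis, at B3LYP-D3(BJ)/def2-SVP. C4-C9 and C7-C1 are about equally far along at the transition state of the bromo member, and C7-C1 and C4-C9 are about equally far along at the transition state of the methoxy member. On the place of the saddle point along the path, the transition state is early in both members. Across the pair, the two members are about the same in the mean share of their change in bond order that the two forming bonds have made and the synchronicity, all at the transition state.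

There remains the end of the step. The bromo member comes to a reaction energy of -78.7 kcal/mol in electronic energy between the minima at the two ends of the path at ωB97M-V/def2-TZVP//B3LYP-D3(BJ)/def2-SVP in the gas phase for the bromo member. The methoxy member comes to a reaction energy of -77.7 kcal/mol in electronic energy between the minima at the two ends of the path at ωB97M-V/def2-TZVP//B3LYP-D3(BJ)/def2-SVP in the gas phase for the methoxy member.

How does the C7-C1 distance at the transition state go along with the barrier here?

In this pair the lower barrier in electronic energy above the complex of the two partners at ωB97M-V/def2-TZVP//B3LYP-D3(BJ)/def2-SVP in the gas phase goes with the longer C7-C1 distance at the transition state.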